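Groups beside the reacting atoms, read off the drawing `C[C:1]1(C)[CH:3]=[CH:6][C:8](c2c(F)c(F)c(F)c(F)c2F)=[CH:2][S:5]1>>C[C:1](C)=[CH:3]/[CH:6]=[C:8](/c1c(F)c(F)c(F)c(F)c1F)[CH:2]=[S:5]`: two methyl groups on C1, a pentafluorophenyl group on C8, one hydrogen each on C3, C6 and C2, and nothing beyond its two ring bonds on S5. As drawn, from left to right, this step is a six-electron ring opening of a 2H-thiopyran, in which the bond from sulfur to the saturated ring carbon breaks, to an open-chain thiocarbonyl compound with a cis middle double bond.

The reactant is a six-membered ring made of S5, C1, C3, C6, C8 and C2. C1 is a quaternary centre, bonded to S5, to C3 and to the two methyl carbons. S5 links C1 to C2, a ring carbon with one hydrogen. The ring has two drawn double bonds, C3-C6 and C8-C2, joined through the single bond C6-C8. The aryl-bearing C8 stands one atom away from S5, with C2 between them.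

S5-C1 breaks, and that is the one sigma bond lost in the drawing. S5-C2 rises to a double bond. C1-C3 rises to a double bond. C6-C8 rises to a double bond. C3-C6 drops to a single bond, and C8-C2 drops to a single bond.

The new molecule is an open chain running from C1 to S5. At one end, C1 now bears its two methyl groups and a double bond to C3. At the other end, S5 is a terminal sulfur bonded to C2 alone.

Both barriers count from the reactant at its lowest located minimum, at B3LYP-D3(BJ)/def2-SVP in the gas phase, with geometries and harmonic frequencies of that level; in this class one molecule passes through the saddle point. A barrier with zero-point energy is the electronic barrier plus the change in the energy that vibrations retain at absolute zero. This step's barrier goes from 24.1 kcal/mol in electronic energy to 22.6 kcal/mol with zero-point energy: by -1.5 kcal/mol. The class is counted over 53 steps: their median correction is -1.4 kcal/mol, and four in five of them fall between -1.5 kcal/mol and -1.2 kcal/mol; the step told here lies at the lower end of that range. A margin of 0.2 kcal/mol around the electronic barrier less 1.4 kcal/mol took in at least four in five of these steps: keep it for a further step. The rule's answer for this step is 22.7 kcal/mol, the calculated barrier 22.6 kcal/mol; they part by 0.1 kcal/mol: inside the margin. With the geometries unchanged, a better level, ωB97M-V/def2-TZVP, gives this step an electronic barrier of 31.7 kcal/mol.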